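Before any number, what do the drawn structures say? In `C[C:7]#[N+:8][O-:1]` a methyl group sits on C7, C7 is joined to N8, and N8 carries a formal positive charge beside the formal negative charge on O1. In `COC(=O)[C:6](Cl)=[CH2:2]` the atom C2 is a plain methylene end, while C6 bears both a chlorine atom and a methyl ester group. The product `COC(=O)[C@@:6]1(Cl)[O:1][N:8]=[C:7](C)[CH2:2]1` contains a five-membered ring. To reach it, C7-C2 forms and O1-C6 forms. The triple bond C7-N8 drops to a double bond, and C2-C6 drops to a single bond. At the saddle point the reacting atoms form a ring of five atoms, and the ester carbonyl group is s-cis to the reacting C2-C6 double bond.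

What must be fixed before a barrier can be quoted at all? A convention is needed: what follows is electronic energy at B3LYP-D3(BJ)/def2-SVP in the gas phase wherever nothing else is named, with each barrier counted from the separated molecules. How high is the saddle point at the level that found the geometries? The optimised structures yield a 6.3 kcal/mol barrier in electronic energy above the separated molecules at B3LYP-D3(BJ)/def2-SVP in the gas phase. And what lies on the product side? There the same level has a -42.8 kcal/mol reaction energy in electronic energy between the separate, relaxed molecules of the two sides at B3LYP-D3(BJ)/def2-SVP in the gas phase.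

How does the number read elsewhere, with the saddle point and the minima on both sides kept as they were optimised? The sceptic takes the names in turn and starts with the closest one. The result is an 11.8 kcal/mol barrier in electronic energy above the separated molecules at B3LYP/6-31G(d)//B3LYP-D3(BJ)/def2-SVP in the gas phase. By how much does that differ? Set against B3LYP-D3(BJ)/def2-SVP, B3LYP/6-31G(d)//B3LYP-D3(BJ)/def2-SVP raises the barrier, counted from the separated molecules, by 5.5 kcal/mol, both in electronic energy in the gas phase. The reaction energy here is a -40.9 kcal/mol reaction energy in electronic energy between the separate, relaxed molecules of the two sides at B3LYP/6-31G(d)//B3LYP-D3(BJ)/def2-SVP in the gas phase.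

Next, what does the change of name to the second family bring, with the basis set kept? The answer is a 6.2 kcal/mol barrier in electronic energy above the separated molecules at PBE0-D3(BJ)/def2-SVP//B3LYP-D3(BJ)/def2-SVP in the gas phase. As for the difference, set against B3LYP-D3(BJ)/def2-SVP, PBE0-D3(BJ)/def2-SVP//B3LYP-D3(BJ)/def2-SVP moves the barrier, counted from the separated molecules, by 0.0 kcal/mol, which counts as about the same, both in electronic energy in the gas phase. With the other basis set, the calculation finds an 8.3 kcal/mol barrier in electronic energy above the separated molecules at PBE0-D3(BJ)/def2-TZVP//B3LYP-D3(BJ)/def2-SVP in the gas phase. Here, set against B3LYP-D3(BJ)/def2-SVP, PBE0-D3(BJ)/def2-TZVP//B3LYP-D3(BJ)/def2-SVP raises the barrier, counted from the separated molecules, by 2.0 kcal/mol, both in electronic energy in the gas phase.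

One name remains to be asked. It returns a 10.6 kcal/mol barrier in electronic energy above the separated molecules at ωB97X-D/def2-SVP//B3LYP-D3(BJ)/def2-SVP in the gas phase. For the difference, set against B3LYP-D3(BJ)/def2-SVP, ωB97X-D/def2-SVP//B3LYP-D3(BJ)/def2-SVP raises the barrier, counted from the separated molecules, by 4.3 kcal/mol, both in electronic energy in the gas phase. Outside that comparison, ωB97M-V/def2-TZVP, which benchmarks usually find more accurate, gives this step a reaction energy of -49.8 kcal/mol on the same geometries.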